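The ring of atoms in which the bonds change comes out of this reaction: `CN(C)C(=O)[CH:4]=[N+:1]=[N-:2].FC(F)(F)[C:6]#[CH:5]>>CN(C)C(=O)[C@@H:4]1[N:1]=[N:2][C:6](C(F)(F)F)=[CH:5]1`. As drawn, from left to right, this step is a 1,3-dipolar cycloaddition of a diazo compound to an alkyne. At the saddle point the reacting atoms make a ring of five atoms, C4, N1, N2, C6 and C5, three of them from the diazo compound `CN(C)C(=O)C=[N+]=[N-]` and two from the alkyne `C#CC(F)(F)F`.

Take the diazo compound as a chemist reads it off the page. C4 bears one hydrogen and the dimethylamide group, whose carbonyl carbon sits directly on C4 and whose nitrogen carries two methyl groups. C4 is doubly bonded to N1, and N1 is doubly bonded to the terminal nitrogen N2. As drawn, N1 has a formal positive charge and N2 a formal negative charge. In the alkyne, C5 and C6 are joined by a triple bond. C5 is the terminal carbon and bears one hydrogen. C6 bears the trifluoromethyl group.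

Two bonds form. C4-C5 joins the diazo carbon to the hydrogen-bearing end of the alkyne. N2-C6 joins the terminal nitrogen to the alkyne carbon with the trifluoromethyl group. C4-N1 drops to a single bond, and C5-C6 drops to a double bond. N1-N2 is drawn as a double bond on both sides of the arrow. The dimethylamide and trifluoromethyl groups keep all their own bonds as drawn.

The product `CN(C)C(=O)[C@H:4]1[CH:5]=[C:6](C(F)(F)F)[N:2]=[N:1]1` is a neutral molecule with a new ring, closed by the two new bonds. C4 now bears its hydrogen, the dimethylamide group, N1 and C5, and it is drawn as a stereocentre. C5 holds its hydrogen, and C6 holds the trifluoromethyl group and N2.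

Counted from the separated molecules; in this class two molecules meet at the saddle point; all at B3LYP-D3(BJ)/def2-SVP, geometries and harmonic frequencies too, as ideal gases at 298.15 K and 1 atm each. The Gibbs free energy of activation is the electronic barrier plus the changes in zero-point energy and thermal enthalpy, plus the entropy term, which is minus the temperature times the change in entropy. The barrier goes from 11.2 kcal/mol in electronic energy to 23.9 kcal/mol in free energy: by +12.7 kcal/mol. The entropy term alone comes to +12.1 kcal/mol: at the saddle point two molecules move as one unit, and free motion has turned into vibration. 227 reactions counted for the class: a median correction of +12.8 kcal/mol, four in five between +11.6 kcal/mol and +14.4 kcal/mol; here it lies inside that range. What to try on a further reaction of the class: add 12.8 kcal/mol, allow a margin of 1.6 kcal/mol; at least four cases in five stayed inside that. Here: 11.2 kcal/mol plus 12.8 kcal/mol makes 24.0 kcal/mol, against 23.9 kcal/mol computed: 0.1 kcal/mol apart, inside the margin.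

How often such an estimate holds was counted on some computed cases of the class; for further cases it may hold less often.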